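Two bonds have to be broken in `O=[C:8]1[CH2:5][C:7](Cl)=[C:2](Cl)[CH2:3][O:9]1>>O=[C:8]=[O:9].Cl[C:7](=[CH2:5])[C:2](Cl)=[CH2:3]`: C5-C8 and C3-O9. Double bonds have to be made elsewhere in the ring: C5-C7 rises to a double bond, C2-C3 rises to a double bond, and O9-C8 rises to a double bond, while C7-C2 drops to a single bond.

What do these changes amount to? The reactant is a six-membered ring in which C8 carries the carbonyl oxygen and is bound to O9 and to the methylene carbon C5. The second methylene carbon, C3, links O9 to C2, and C2 and C7 each carry a chlorine. Once the ring is cut at these two places, C8 leaves with both its oxygens as carbon dioxide, and the four carbons C5, C7, C2 and C3 remain as a chain with a chlorine on each of the two inner carbons. The step drawn here, read from left to right, is a retro-hetero-Diels-Alder loss of carbon dioxide from a 3,6-dihydro-2-pyranone to a diene.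

Where do the structures come from? The saddle point and the minima on both sides were optimised at B3LYP-D3(BJ)/def2-SVP, and each of the other levels is a single point on those geometries. Two questions are open: what does a change of level do to the barrier, and how high is the barrier at each level? Unless something else is named, an energy here is an electronic energy at B3LYP-D3(BJ)/def2-SVP in the gas phase, and a barrier is counted from the reactant at its lowest located minimum.

Three other levels stand beside the one that gave the geometries, so the first question has three answers. For the first of them, in electronic energy in the gas phase, the change from B3LYP-D3(BJ)/def2-SVP to B3LYP/6-31G(d)//B3LYP-D3(BJ)/def2-SVP moves the barrier, counted from the reactant at its lowest located minimum, by 0.5 kcal/mol, which counts as about the same. For the second, in electronic energy in the gas phase, the change from B3LYP-D3(BJ)/def2-SVP to PBE0-D3(BJ)/def2-TZVP//B3LYP-D3(BJ)/def2-SVP raises the barrier, counted from the reactant at its lowest located minimum, by 3.1 kcal/mol. For the third, in electronic energy in the gas phase, the change from B3LYP-D3(BJ)/def2-SVP to ωB97X-D/def2-SVP//B3LYP-D3(BJ)/def2-SVP raises the barrier, counted from the reactant at its lowest located minimum, by 7.9 kcal/mol.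

How high, then, is the saddle point in each case? The step starts from a barrier of 42.2 kcal/mol in electronic energy above the reactant at its lowest located minimum at B3LYP-D3(BJ)/def2-SVP in the gas phase. Next comes a barrier of 42.7 kcal/mol in electronic energy above the reactant at its lowest located minimum at B3LYP/6-31G(d)//B3LYP-D3(BJ)/def2-SVP in the gas phase. The calculation then has a barrier of 45.3 kcal/mol in electronic energy above the reactant at its lowest located minimum at PBE0-D3(BJ)/def2-TZVP//B3LYP-D3(BJ)/def2-SVP in the gas phase. The series closes with a barrier of 50.1 kcal/mol in electronic energy above the reactant at its lowest located minimum at ωB97X-D/def2-SVP//B3LYP-D3(BJ)/def2-SVP in the gas phase.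

What remains is the balance between the two sides of the drawn equation: the ring on the left, carbon dioxide and the chlorinated diene on the right. The separated molecules come to a 1.4 kcal/mol reaction energy in electronic energy between the separate, relaxed molecules of the two sides at B3LYP-D3(BJ)/def2-SVP in the gas phase. Next stands a -0.8 kcal/mol reaction energy in electronic energy between the separate, relaxed molecules of the two sides at B3LYP/6-31G(d)//B3LYP-D3(BJ)/def2-SVP in the gas phase. Then comes a 4.6 kcal/mol reaction energy in electronic energy between the separate, relaxed molecules of the two sides at PBE0-D3(BJ)/def2-TZVP//B3LYP-D3(BJ)/def2-SVP in the gas phase. The series ends with a 4.9 kcal/mol reaction energy in electronic energy between the separate, relaxed molecules of the two sides at ωB97X-D/def2-SVP//B3LYP-D3(BJ)/def2-SVP in the gas phase.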